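We have two new bonds to make between `CC/[CH:4]=[N+:6](/C)[O-:5]` and `CCO[C:7]#[CH:8]`: one to C4 and one to O5. Let us stay with the drawing for a moment. C4, N6 and O5 form a three-atom unit with carbon at one end and oxygen at the other; C4 carries an ethyl group and a hydrogen, and N6 carries a methyl group. C7 and C8 are the two carbons of the triple bond: C7 carries the ethoxy group and C8 a hydrogen. Nothing has to come apart outright. C4-N6 drops to a single bond, C7-C8 drops to a double bond, and the plus on N6 and the minus on O5 are gone in the product.

Two different ends meet two different ends, so there are two ways to pair them. On the substituted carbon at carbon path, `CC/[CH:4]=[N+:6](/C)[O-:5].CCO[C:7]#[CH:8]>>CCO[C:7]1=[CH:8][O:5][N:6](C)[C@H:4]1CC`, C4-C7 forms and O5-C8 forms. On the substituted carbon at oxygen path, `CC/[CH:4]=[N+:6](/C)[O-:5].CCO[C:7]#[CH:8]>>CCO[C:7]1=[CH:8][C@H:4](CC)[N:6](C)[O:5]1`, C4-C8 forms and O5-C7 forms. Each product carries a five-membered ring with one carbon-carbon double bond in it, and the two differ in whether the ethoxy-bearing carbon is bonded to C4 or to O5.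

That leaves us three questions for the board. How close have the reacting atoms come at each transition state? How high is each barrier? And what tells the two transition states apart?

We take the substituted carbon at carbon path and walk along it. The reacting atoms form a ring of five atoms at its transition state, running C4, N6, O5, C8, C7, and the optimised structure has C4-C7 at 2.14 Å and O5-C8 at 2.23 Å at the transition state of the substituted carbon at carbon path. Now the other pairing. Here too the reacting atoms form a ring of five atoms, this time running C4, N6, O5, C7, C8, and the saddle point shows C4-C8 at 2.18 Å and O5-C7 at 2.31 Å at the transition state of the substituted carbon at oxygen path. For what comes next, the charges are IAO charges and the bond orders are of Wiberg's kind, in the IAO basis, at B3LYP-D3(BJ)/def2-SVP. Where do these two structures stand on the way from the separate molecules to the rings? The transition state is early in both paths.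

We turn to the energies. Here the level is ωB97M-V/def2-TZVP//B3LYP-D3(BJ)/def2-SVP in the gas phase, energies are told in electronic energy and a barrier is measured from the separated molecules, save where something else is named. How high, then, does each saddle point stand? From the substituted carbon at oxygen path to the substituted carbon at carbon path the barrier in electronic energy above the separated molecules at ωB97M-V/def2-TZVP//B3LYP-D3(BJ)/def2-SVP in the gas phase goes up by 2.9 kcal/mol, from 11.9 kcal/mol to 14.8 kcal/mol. The substituted carbon at oxygen path is favoured over the substituted carbon at carbon path, of the paths computed. A second pair of barriers belongs on the board: the barrier in electronic energy above the separated molecules at B3LYP-D3(BJ)/def2-SVP in the gas phase on the substituted carbon at carbon path, 9.9 kcal/mol, is higher than that on the substituted carbon at oxygen path, 6.3 kcal/mol. We also want the two products beside each other. The reaction energy in electronic energy between the separate, relaxed molecules of the two sides at ωB97M-V/def2-TZVP//B3LYP-D3(BJ)/def2-SVP in the gas phase on the substituted carbon at oxygen path, -60.8 kcal/mol, is lower than that on the substituted carbon at carbon path, -53.5 kcal/mol.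

Now the third question, atom by atom. For the pairing of C7 with C4, the calculation has C7 with a charge of 0.09 e at the transition state of the substituted carbon at carbon path and C8 with a charge of -0.29 e. The pairing of C8 with C4 comes to C8 with a charge of -0.37 e at the transition state of the substituted carbon at oxygen path and C7 with a charge of 0.18 e. At C4 itself we find C4 with a charge of -0.03 e at the transition state of the substituted carbon at carbon path and C4 with a charge of -0.01 e at the transition state of the substituted carbon at oxygen path. O5 is the reacting atom still open on the board, and there the charge on O5 at the transition state of the substituted carbon at oxygen path, -0.50 e, is more negative than that at the transition state of the substituted carbon at carbon path, -0.43 e. Does the barrier go along with the charge on O5 at the transition state?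

In this pair the lower barrier in electronic energy above the separated molecules at ωB97M-V/def2-TZVP//B3LYP-D3(BJ)/def2-SVP in the gas phase goes with the more negative charge on O5 at the transition state.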